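`C[C:7]([CH3:4])=[CH:6]/[CH:3]=[N:8]/C1CC1>>C[C:7](=[CH2:4])/[CH:6]=[CH:3]\[NH:8]C1CC1`

`COc1ccc(/[N:8]=[CH:3]/[CH:6]=[C:7](C)[CH3:4])cc1>>COc1ccc([NH:8]/[CH:3]=[CH:6]\[C:7](C)=[CH2:4])cc1`

Taken from left to right as drawn, the one reaction is a [1,5] sigmatropic shift of hydrogen from a methyl group, cis to the imine carbon and facing the lone pair of nitrogen, to the nitrogen of a 1-azadiene, giving a dienamine and so is the other.

The cyclopropyl member and the 4-methoxyphenyl member differ in a single group, the one on N8: a cyclopropyl ring in the cyclopropyl member, a benzene ring bearing a methoxy group in the 4-methoxyphenyl member. The left-hand side of each reaction is an azadiene, with N8 double-bonded to C3, C3 single-bonded to C6 and C6 double-bonded to C7; C7 carries the methyl group C4, and H4 is one of its hydrogens. The right-hand side of each reaction is a dienamine, with C4 as a methylene end and the former H4 on N8. The H4-N8 bond forms and the H4-C4 bond breaks. C4-C7 rises to a double bond. C6-C3 rises to a double bond. C7-C6 drops to a single bond. C3-N8 drops to a single bond. The varied group therefore sits directly on N8, an atom whose bonds change, on both sides of both reactions. In each member a ring carbon is the point of attachment to N8. The methoxy group of the 4-methoxyphenyl member stands further off, on the ring carbon opposite that point of attachment.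

Only the level changes; the reaction energies stay electronic and in the gas phase; lower means further towards the negative; at 1.0 kcal/mol or less apart, two reaction energies are too close to call; reactants and products keep the structures optimised at B3LYP-D3(BJ)/def2-SVP, at whichever level their energy is computed; a reaction energy is, for both members, the difference between the reactant and the product, each at its lowest located minimum, left-hand side subtracted from right-hand side.

The cyclopropyl member's reaction energy at B3LYP-D3(BJ)/def2-SVP amounts to 6.0 kcal/mol, the 4-methoxyphenyl member's to 2.7 kcal/mol: a difference of 3.3 kcal/mol, and the 4-methoxyphenyl member lies lower.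

At B3LYP-D3(BJ)/def2-TZVP the reaction energy of the cyclopropyl member is 6.5 kcal/mol and that of the 4-methoxyphenyl member 2.8 kcal/mol; the difference comes to 3.7 kcal/mol, and the lower value belongs to the 4-methoxyphenyl member.

Subtracting the cyclopropyl member's reaction energy from the 4-methoxyphenyl member's gives the energy of a formal exchange: the 4-methoxyphenyl member's reaction forwards, the cyclopropyl member's backwards.

Putting B3LYP-D3(BJ)/def2-TZVP in place of B3LYP-D3(BJ)/def2-SVP shifts the cyclopropyl member's reaction energy by +0.5 kcal/mol and the 4-methoxyphenyl member's by +0.1 kcal/mol; that takes the difference from -3.3 kcal/mol to -3.7 kcal/mol: a change of 0.4 kcal/mol.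

Within the class (57 counted pairs from 46 reactions), a pair's difference changes by a median of 0.2 kcal/mol, against 0.3 kcal/mol for a reaction energy alone, both as sizes; in eight pairs out of ten the change is 0.8 kcal/mol or less; a lower member is named at B3LYP-D3(BJ)/def2-SVP in 50 pairs; at B3LYP-D3(BJ)/def2-TZVP that member stays lower in 46, gives way in none, and the call is too close in 4; that count includes this pair.

In the case of one more pair from this class, take the difference as it stands at B3LYP-D3(BJ)/def2-SVP and use that value at B3LYP-D3(BJ)/def2-TZVP: eight pairs out of ten stay within 0.8 kcal/mol; of the 50 ranked pairs the ranking survives in 46; the 0.2 kcal/mol of a difference compares with 0.3 kcal/mol for a reaction energy on its own: larger, though not double; whether either level is right in itself, these counts do not say.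

For this pair the rule is off by 0.4 kcal/mol, a miss within the 0.8 kcal/mol that covers eight pairs in ten; and the 4-methoxyphenyl member keeps the lower reaction energy from B3LYP-D3(BJ)/def2-SVP to B3LYP-D3(BJ)/def2-TZVP.

How often such an estimate holds was counted on some computed cases of the class; for further cases it may hold less often.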